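In the step `[CH2:9]=[S+:2][O-:7].C[C:6]#[C:3]c1ccccn1>>C[C:6]1=[C:3](c2ccccn2)[CH2:9][S:2][O:7]1`, which bonds change, and how high is the barrier?

The answer starts with the groups on the reacting atoms. One reactant, `[CH2:9]=[S+:2][O-:7]`, is a chain of three heavy atoms. C9 is a methylene end with two hydrogens and no other substituent. S2 stands in the middle, double-bonded to C9 and bearing the formal positive charge. O7 is the other end, singly bonded to S2 and bearing the formal negative charge. The other reactant, `C[C:6]#[C:3]c1ccccn1`, is an alkyne with one substituent on each carbon and no hydrogen on either. C6 carries a methyl group. C3 carries a six-membered ring of five carbons and one nitrogen, joined through the ring carbon next to the nitrogen.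

The product, `C[C:6]1=[C:3](c2ccccn2)[CH2:9][S:2][O:7]1`, tells which end meets which. C9 is now bound to C3, the carbon with the six-membered ring, and O7 is bound to C6, the carbon with the methyl group. The chain therefore adds through both of its ends across the two alkyne carbons. C9-C3 and O7-C6 are the two new bonds, and both form in the same step. C9-S2 drops to a single bond. C3-C6, drawn triple in the alkyne, is drawn double in the product. S2 stays bound to both C9 and O7 as drawn, and the product carries no formal charges.

The product ring has five members: C3, C6, O7, S2 and C9, with its double bond between C3 and C6. The methyl group and the six-membered ring on C3 stand outside the product ring, and neither changes as drawn. At the saddle point of this step, the reacting atoms form a ring of five atoms.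

Each number in a solvent rests on single points at the gas-phase geometries, in electronic energy at B3LYP-D3(BJ)/def2-SVP, and is set against the gas phase; the barrier is counted from the complex of the two partners; up to 0.5 kcal/mol counts as about the same. The calculation gives this step a barrier of 19.7 kcal/mol in the gas phase. Acetonitrile raises the barrier by 1.0 kcal/mol in the conductor-like model and leaves it unchanged to the tenth of a kcal/mol in SMD: the second counts as about the same as in the gas phase. Toluene raises the barrier by 0.5 kcal/mol in the conductor-like model and lowers it by 0.4 kcal/mol in SMD: both count as about the same as in the gas phase. In the conductor-like model the barrier comes out about the same in acetonitrile and in toluene: 0.5 kcal/mol apart. The charges are IAO charges. The labelled atoms are C9, S2 and O7 of the three-atom chain and C3 and C6 of the alkyne, and at them C9-C3 and O7-C6 form, C9-S2 drops to a single bond, and C3-C6 goes from triple to double as drawn. At the transition state the labelled atoms bear 0.32 e less charge, signs aside, than at the reactant end of the path. In every 100 steps computed alike whose labelled atoms bear over 0.10 e less charge, signs aside, at the transition state, acetonitrile in the conductor-like model lowers the barrier in 30, raises it in 35 and leaves it about the same in 35: this step belongs to the 35 with the higher barrier; in SMD acetonitrile leaves this step's barrier about the same.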